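The forecaster had the two drawn molecules, the list of bonds that change, the method and the medium. It had no geometry, no energy and no charge from any calculation. To name the players: partner A is `[CH2:8]=[CH:3][C:1](=[O:4])c1ccco1`, which bears C1, C3, O4 and C8, and partner B is `[CH:7]1=[CH:9]OCC1`, which bears C7 and C9. In partner A a furan ring hangs on the carbonyl carbon C1, which also carries the vinyl group made of C3 and C8. Partner B is a five-membered ring in which the ring oxygen is attached to C9, one end of the double bond C7-C9. On going to the product `[CH:3]1=[C:1](c2ccco2)[O:4][C@H:9]2OCC[C@H:7]2[CH2:8]1`, C8-C7 forms and O4-C9 forms, so a new six-membered ring is fused onto the five-membered one.

The forecaster reasoned that the carbonyl group pulls electron density out of the vinyl group, and that the furan ring gives back too little to undo this. It expected the filled orbital of the enol ether to meet the empty orbital of the enone. The forecaster thought that the carbon-carbon bond would run ahead of the carbon-oxygen bond, since the ring oxygen should steady a positive charge growing on C9. The carbonyl oxygen was thought to be a weak nucleophile that need not come close. For the barrier, the forecaster argued that a charge separation steadied at both ends should keep the climb moderate, though not tiny without a solvent to help. The forecaster judged that both new bonds would on average still be a good way from their final lengths, so it expected an early transition state.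

Now to the optimised saddle point, where the reacting atoms form a ring of six and the arrangement is endo. It carries a single imaginary frequency of 505i cm-1. The carbon-carbon contact comes out as C8-C7 measuring 1.98 Å at the transition state, against C8-C7 measuring 1.53 Å at the product end of the path. The blind forecast of 2.05 Å for C8-C7 at the transition state was 0.07 Å too long, which counts as a hit. The optimised structure has O4-C9 measuring 2.38 Å, and the finished bond is O4-C9 measuring 1.43 Å at the product end of the path. On that second distance, the blind forecast of 2.60 Å for O4-C9 at the transition state was 0.22 Å too long.

How far have the bonds come? A word on terms: by bond order is meant the Wiberg bond order in the IAO basis, by charge the IAO charge, at B3LYP-D3(BJ)/def2-SVP. In these terms C8-C7 has made 50% of its change in bond order at the transition state, while O4-C9 has made 19% of its change in bond order. The vibration that carries the system over the top tells its own part: C8-C7 makes up 88% of the stretching of the two forming bonds in the imaginary mode. As to the flow of electrons between the two molecules, partner B has given up 0.30 e of charge at the transition state. The average is what locates the saddle point along the way, and on average the two forming bonds stand at 34% of their change in bond order at the transition state. The blind forecast that the transition state would be early holds: the transition state is early.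

That leaves the energies, and the convention comes before them: unless something else is named, an energy here is an electronic energy at ωB97M-V/def2-TZVP on geometries from B3LYP-D3(BJ)/def2-SVP in the gas phase, and a barrier is counted from the separated molecules. Bending the two molecules into shape has a price, and the electronic distortion energy of partner B at B3LYP-D3(BJ)/def2-SVP in the gas phase, 8.8 kcal/mol, is smaller than that of partner A, 15.7 kcal/mol. Against this stands an electronic interaction energy of -14.0 kcal/mol between the two distorted partners at the transition state at B3LYP-D3(BJ)/def2-SVP in the gas phase. The product side lies at a reaction energy of -34.2 kcal/mol in electronic energy between the separate, relaxed molecules of the two sides at ωB97M-V/def2-TZVP//B3LYP-D3(BJ)/def2-SVP in the gas phase. For the climb itself the calculation gives a 16.7 kcal/mol barrier in electronic energy above the separated molecules at ωB97M-V/def2-TZVP//B3LYP-D3(BJ)/def2-SVP in the gas phase. Concerning this height, the blind forecast of 17.0 kcal/mol for the barrier in electronic energy above the separated molecules at ωB97M-V/def2-TZVP//B3LYP-D3(BJ)/def2-SVP in the gas phase was 0.3 kcal/mol too high, which counts as a hit.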